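In `O=C1C[CH2:3][C:9](=O)[CH2:5][C:8]1=O>>O=[C:9]=[CH2:5].O=C1C[CH2:3][C:8]1=O`, C3-C8 has to form, and C5-C8 and C3-C9 have to break. This step is classed by the bonds that change in it: a carbon-carbon bond forms, two carbon-carbon bonds break and a carbon-carbon single bond becomes a double bond; the other members are steps that start from one molecule, taken from two public data sets and computed anew, that share this pattern. Of a structure only the changing bonds, and which of them have an atom in common, decide on membership; 10 non-hydrogen atoms is the largest member's size.

The reactant `O=[C:9]1[CH2:3]CC(=O)[C:8](=O)[CH2:5]1` is a six-membered carbon ring carrying three ketone groups. C8 and C9 are two of the carbonyl carbons, and the third carbonyl carbon is the ring neighbour of C8. C5 is a methylene group between C8 and C9. C3 is a methylene group bonded to C9 and to a further methylene group, which in turn is bonded to the third carbonyl carbon. Read along the ring, C3, C9, C5 and C8 are four consecutive atoms, and C3-C8 links the two ends of that chain. At the saddle point these reacting atoms form a ring of four atoms. C5-C9 rises to a double bond. The new bond C3-C8 closes a four-membered ring with two neighbouring ketone groups, `O=C1C[CH2:3][C:8]1=O`, and C8 now bears C3 in place of C5. C5 and C9 make up ketene `[CH2:5]=[C:9]=O`, in which C9 is doubly bonded to C5 and to its oxygen.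

One level throughout, B3LYP-D3(BJ)/def2-SVP, gas phase, geometries and harmonic frequencies included; in this class one molecule passes through the saddle point; each barrier is taken from the minimum at the reactant end of the path. The zero-point energy is the vibrational energy left at absolute zero; the saddle point's share less the starting point's is added to the electronic barrier. With zero-point energy the barrier of this step reads 79.9 kcal/mol, in electronic energy 83.9 kcal/mol: they differ by the correction, -4.0 kcal/mol. 406 of this class's steps give a median correction of -2.8 kcal/mol; their middle four fifths span -3.8 kcal/mol to -2.0 kcal/mol; the step told here lies under that range. On a further step of the class take 2.8 kcal/mol off the electronic barrier and keep a margin of 1.0 kcal/mol: that held in at least four of five counted steps. For this step the median correction gives 81.1 kcal/mol, the computed barrier 79.9 kcal/mol: a gap of 1.2 kcal/mol, outside the margin.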